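Question: how high is the barrier for the ring closure between `N#CC[N:6]=[N+:2]=[N-:3]` and `[CH2:7]=[CH:9]C(N)=O`, and what does its transition state look like?

The forecaster could see the two drawn structures, the product `N#CC[N:6]1[N:2]=[N:3][CH2:7][C@H:9]1C(N)=O`, the list of bonds that change, and the level and medium asked for. It could see no energy, no distance and no bond order from the calculation. What the drawings show is plain enough. Partner A is `N#CC[N:6]=[N+:2]=[N-:3]`, which bears N2, N3 and N6, and partner B is `[CH2:7]=[CH:9]C(N)=O`, which bears C7 and C9. In partner A the three nitrogen atoms stand in a chain, with N6 carrying the cyanomethyl group and N3 at the open end. In partner B the carbon C9 carries the carboxamide group and C7 is the methylene end. Two new bonds are needed, N6-C9 forms and N3-C7 forms, and the product then holds a ring of five atoms.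

From these structures the forecaster reasoned that both bonds would close in one transition state. It mistook N3 for the most nucleophilic site of the nitrogen chain, which in an azide is the substituted nitrogen N6, and it reasoned that the carboxamide group should leave C7 as the most electrophilic carbon. The forecaster concluded that the N3-C7 contact should be the tighter of the two, while N6-C9 was expected to stay longer. On the energy side the forecaster argued that the cyanomethyl group would weaken the donor character of the nitrogen chain, and it thought that the carboxamide group would compensate by making the alkene a better acceptor. The barrier should therefore fall in the usual range for this kind of ring closure. The forecaster pictured the ring as about midway to completion at the saddle point, so a central transition state was guessed.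

Now the calculation, beginning with geometry. The reacting atoms form a ring of five atoms at the saddle point, with the carbonyl of the carboxamide group s-trans to the reacting C7-C9 double bond, and the path has a single stage. The optimised saddle point has a single imaginary frequency of 390i cm-1. In that structure one finds N6-C9 at 2.16 Å at the transition state, against N6-C9 at 1.47 Å at the product end of the path. On this distance, the blind forecast of 2.35 Å for N6-C9 at the transition state came out 0.19 Å too long. The other contact appears as N3-C7 at 2.10 Å, to be set beside N3-C7 at 1.49 Å at the product end of the path. The blind forecast of 2.15 Å for N3-C7 at the transition state came out 0.05 Å too long, which counts as a hit.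

The next thing to ask is what the two molecules pay and receive on the way to this geometry. A word on conventions belongs here: barriers are counted from the complex of the two partners; unless something else is named they are given in electronic energy, in the gas phase, at ωB97M-V/def2-TZVP//B3LYP-D3(BJ)/def2-SVP. Bending the nitrogen chain takes 22.2 kcal/mol of electronic energy to distort partner A into its transition-state shape at B3LYP-D3(BJ)/def2-SVP in the gas phase. The alkene needs 7.7 kcal/mol of electronic energy to distort partner B into its transition-state shape at B3LYP-D3(BJ)/def2-SVP in the gas phase. Against these costs stands an electronic interaction energy of -21.2 kcal/mol between the two distorted partners at the transition state at B3LYP-D3(BJ)/def2-SVP in the gas phase. For the frontier orbitals, the gap from the HOMO of partner B to the LUMO of partner A at B3LYP-D3(BJ)/def2-SVP, 5.4 eV, is smaller than the gap from the HOMO of partner A to the LUMO of partner B at B3LYP-D3(BJ)/def2-SVP, 6.7 eV.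

How high, then, is the climb? Several functionals were applied to the same geometries, and with the saddle point and the minima on both sides kept as optimised at B3LYP-D3(BJ)/def2-SVP, the barrier in electronic energy above the complex of the two partners in the gas phase comes to 20.7 kcal/mol at B3LYP-D3(BJ)/def2-SVP, 23.9 kcal/mol at M06-2X/6-311+G(d,p), 20.0 kcal/mol at PBE0-D3(BJ)/def2-SVP, 23.9 kcal/mol at ωB97X-D/def2-SVP and 24.5 kcal/mol at ωB97M-V/def2-TZVP. As to the height, the blind forecast of 20.5 kcal/mol for the barrier in electronic energy above the complex of the two partners at ωB97M-V/def2-TZVP//B3LYP-D3(BJ)/def2-SVP in the gas phase came out 4.0 kcal/mol too low. The far side of the path is described by a -21.6 kcal/mol reaction energy in electronic energy between the minima at the two ends of the path at ωB97M-V/def2-TZVP//B3LYP-D3(BJ)/def2-SVP in the gas phase.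

There remains the question of how far bonding has come at the saddle point. For what follows, the charges are IAO charges and the bond orders are of Wiberg's kind, in the IAO basis, at B3LYP-D3(BJ)/def2-SVP. Within this scheme N6-C9 stands at 33% of its change in bond order at the transition state, and N3-C7 stands at 40% of its change in bond order. The calculation also assigns a synchronicity of 0.90 at the transition state. For the pair as a whole, the two forming bonds have made 36% of their change in bond order on average at the transition state. Concerning the place of the saddle point along the path, the blind forecast that the transition state would be central does not hold: the saddle point is early.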